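What can be read off the drawings before any number is brought in? The ylide `C/[N+:3]([CH2-:8])=[CH:7]\C#N` carries a cyano group on C7, and its partner in the comparison, `C/[N+:3]([CH2-:8])=[CH:7]\C`, carries a methyl group at that place. The alkyne `C[C:6]#[C:4]Br` is common to the two reactions, with bromine on C4 and a methyl group on C6. The varied group therefore sits directly on an atom that takes up a new bond: C7-C6 forms, and at the other end of the ylide C8-C4 forms, which closes the five-membered ring of `CC1=C(Br)CN(C)[C@H]1C#N` or `CC1=C(Br)CN(C)[C@H]1C`.

The forecaster reasoned that donation from the ylide into the alkyne would govern the addition. It reasoned that a methyl group would leave the ylide at its most nucleophilic. A cyano group was expected to draw density away from the reacting ends and to make the ylide stiffer to bend. The forecaster expected the methyl member to have the lower barrier.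

What convention do the energies obey? Here unless something else is named, an energy here is an electronic energy at ωB97M-V/def2-TZVP on geometries from B3LYP-D3(BJ)/def2-SVP in the gas phase, and a barrier is counted from the separated molecules. On the ranking, the blind forecast that the methyl member would have the lower barrier holds: the barrier in electronic energy above the separated molecules at ωB97M-V/def2-TZVP//B3LYP-D3(BJ)/def2-SVP in the gas phase for the cyano member, 2.4 kcal/mol, is higher than that for the methyl member, -1.0 kcal/mol. Taken from one member to the other, the barrier in electronic energy above the separated molecules at ωB97M-V/def2-TZVP//B3LYP-D3(BJ)/def2-SVP in the gas phase of the methyl member lies 3.4 kcal/mol below that of the cyano member. For the size of that difference, the blind forecast of 4.0 kcal/mol for the gap by which the methyl member would lie below the other, both barriers taken in electronic energy above the separated molecules at ωB97M-V/def2-TZVP//B3LYP-D3(BJ)/def2-SVP in the gas phase, came out 0.6 kcal/mol too large, which counts as a hit.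

What has to be known next is how each transition state looks. A word on definitions comes in here: bond orders are Wiberg bond orders in the IAO basis and charges are IAO charges, at B3LYP-D3(BJ)/def2-SVP. The group stands on C7. The bond to ask about is C7-C6, and the calculation finds that the share of its change in bond order that C7-C6 has made at the transition state of the cyano member, 16%, is larger than that at the transition state of the methyl member, 10%. At the unsubstituted end, the share of its change in bond order that C8-C4 has made at the transition state of the cyano member, 22%, is larger than that at the transition state of the methyl member, 13%. Within one member, at the transition state of the methyl member, C8-C4 and C7-C6 are about equally far along. On position along the path, the transition state is early in both members.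

Where does the charge sit on the reacting atoms? On the substituted carbon, the charge on C7 at the transition state of the methyl member, -0.17 e, is more positive than that at the transition state of the cyano member, -0.20 e. On the alkyne carbon that bears bromine, the charge on C4 at the transition state of the cyano member, -0.24 e, and that at the transition state of the methyl member, -0.23 e, are about the same. At the methylene end, the charge on C8 at the transition state of the cyano member, -0.22 e, is more positive than that at the transition state of the methyl member, -0.33 e.

Where does each step end? In the computed energies the reaction energy in electronic energy between the separate, relaxed molecules of the two sides at ωB97M-V/def2-TZVP//B3LYP-D3(BJ)/def2-SVP in the gas phase for the methyl member, -98.6 kcal/mol, is lower than that for the cyano member, -83.6 kcal/mol.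

Which charge goes with the barrier in this pair? In this pair the lower barrier in electronic energy above the separated molecules at ωB97M-V/def2-TZVP//B3LYP-D3(BJ)/def2-SVP in the gas phase goes with the more negative charge on C8 at the transition state.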